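`C[C:4]#[N+:1][C-:7](c1ccc(Br)cc1)[CH:9]=[C:3](C)[CH3:8]`

The bonds to be made and broken are H8-C4 and H8-C8, and the reaction as drawn carries them: `C[C:4]#[N+:1][C-:7](c1ccc(Br)cc1)[CH:9]=[C:3](C)[CH3:8]>>C/[CH:4]=[N:1]/[C:7](c1ccc(Br)cc1)=[CH:9]\[C:3](C)=[CH2:8]`. As drawn, from left to right, this step is a [1,6] shift of hydrogen from a methyl group, cis to the dipole on the far carbon of the vinyl group, to the nitrile carbon of a C-vinyl nitrile ylide, giving a 2-azatriene.

What does the left side hold? You have one open-chain molecule with two formal charges, a plus on N1 and a minus on C7, and these two atoms are bonded to each other. N1 is also joined to C4 by a triple bond, and C4 carries a methyl group. C7 bears the bromophenyl ring and is bonded to C9, a carbon with one hydrogen. C9 is double-bonded to C3, and C3 bears two methyl groups; one of them is C8, the carbon that holds H8.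

Where does H8 end up? Read along the chain C8, C3, C9, C7, N1, C4: it has six atoms, and H8 stands on one end of it in the reactant and on the other end in the product. H8-C8 breaks and H8-C4 forms.

What changes along the carbons between? C8-C3 rises to a double bond, C3-C9 drops to a single bond, and C9-C7 rises to a double bond.

And what is new in the product? It carries no formal charge, C4 bears the former H8 beside its methyl group and has a double bond to N1, and C8 is now a methylene end.

One level throughout, B3LYP-D3(BJ)/def2-SVP, gas phase, geometries and harmonic frequencies included; in this class one molecule passes through the saddle point; each barrier is taken from the reactant at its lowest located minimum. To the electronic barrier is added the change in zero-point energy, the energy that a molecule's vibrations keep even at absolute zero. On this step a correction of -2.4 kcal/mol links the electronic barrier, 10.7 kcal/mol, to the barrier with zero-point energy, 8.3 kcal/mol. In the 166 steps counted for this class the median correction is -2.2 kcal/mol, four in five from -2.5 kcal/mol to -2.0 kcal/mol; this step's correction lies inside that range. The rule to carry over: electronic barrier less 2.2 kcal/mol gives the barrier with zero-point energy, within 0.3 kcal/mol for at least four in five counted steps. The rule's answer for this step is 8.5 kcal/mol, the calculated barrier 8.3 kcal/mol; they part by 0.2 kcal/mol: inside the margin.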